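The bridged reactant `C1CC([C@@H]2C[C@@H:9]3[N:2]=[N:4][C@H:3]2[CH:7]=[N:8]3)C1` has two bridgehead carbons, C3 and C9, each carrying one hydrogen; a cyclobutyl group stands on the ring carbon next to C3, and a methylene group stands next to C9. Three bridges of two atoms each join C3 and C9: N4 and N2, linked by a double bond; C7 and N8, linked by a double bond; and the saturated pair of carbons that bears the cyclobutyl group. The product side holds `C1CC([C@@H]2C[CH:9]=[N:8][CH:7]=[CH:3]2)C1`, a six-membered ring with N8 as its one nitrogen, and `[N:4]#[N:2]`, the dinitrogen molecule built from N2 and N4. As drawn, from left to right, this step is a retro-Diels-Alder loss of dinitrogen from the bridged adduct of an azine and an alkene or allene. Two bonds break: C3-N4 and N2-C9. Both join a bridgehead carbon to the nitrogen bridge, and no new bond links atoms that stand apart in the reactant. N4-N2 becomes the triple bond of dinitrogen. In the ring, C3-C7 rises to a double bond, C9-N8 rises to a double bond, and N8-C7 drops to a single bond. C3 and C9 are drawn as stereocentres in the reactant and carry no stereo mark in the ring product. There, the carbon with the cyclobutyl group stands next to the double bond C3-C7, and the methylene group stands next to the double bond C9-N8.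

Both reaction energies are differences between the separate, relaxed molecules of the two sides, product side less reactant side; throughout this class one molecule becomes two; the geometries, the harmonic frequencies and the energies all come from one level, B3LYP-D3(BJ)/def2-SVP in the gas phase; free energies are for ideal gases at 298.15 K, each species at 1 atm. This step's reaction energy: -30.1 kcal/mol in electronic energy, -45.5 kcal/mol in free energy; the correction is -15.4 kcal/mol. -12.8 kcal/mol is the entropy term by itself: splitting one molecule into two trades vibration for translation and rotation; beside the entropy term stands -2.6 kcal/mol of zero-point energy and thermal enthalpy. Taking every class together, over 8,144 computed steps in which one molecule becomes two, none larger than 24 non-hydrogen atoms, around a median of -15.1 kcal/mol, four in five of the corrections lie from -17.1 kcal/mol to -13.3 kcal/mol; where no class is known, take 15.1 kcal/mol off the electronic reaction energy and keep a margin of 2.0 kcal/mol. That margin comes from the steps counted, most of which lose a small molecule, and does not hold for every class: many steps that split a molecule take off about 18 kcal/mol. In this one class 538 steps are counted: median correction -15.3 kcal/mol, four fifths of them between -15.8 kcal/mol and -14.9 kcal/mol; this step's own correction lies inside that range. To estimate the reaction energy in free energy of a further step of this class, take 15.3 kcal/mol off its electronic reaction energy and allow 0.5 kcal/mol, as far as that range reaches from the median; such a margin covers the correction alone and says nothing of how accurate either reaction energy is. Worked on this step, the rule by the count of molecules gives -45.2 kcal/mol; computed: -45.5 kcal/mol; 0.3 kcal/mol apart, inside the count's margin of 2.0 kcal/mol. The class's rule, worked likewise: -30.1 kcal/mol less 15.3 kcal/mol gives -45.4 kcal/mol, 0.1 kcal/mol from the computed -45.5 kcal/mol, inside the class's margin of 0.5 kcal/mol; the nearer estimate is the class's.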